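I start with what is drawn. In `CCC(=O)[N-:5][N+:9](C)=[CH2:6]`, N5 carries the negative formal charge and the propanoyl group. N9 carries the positive formal charge and a methyl group. C6 is a bare methylene end on N9. In `Br[C:8]#[CH:1]`, C8 bears the bromine and C1 bears a hydrogen. The product is `CCC(=O)[N:5]1[N:9](C)[CH2:6][C:8](Br)=[CH:1]1`. C6-C8 forms. N5-C1 forms. C6-N9 drops to a single bond. The product ring has five members.

Now the expectation, with structures only. The forecaster reasoned that both new bonds would close in a single cycloaddition step. It reasoned that bromine should polarise the triple bond so that C1 pairs with N5, and that C6 would pair with C8. The forecaster thought that the acyl group should spread the charge of the dipole and make it less reactive, so it expected a barrier of middling height. For the reaction energy, the forecaster argued that trading a triple bond and a carbon-nitrogen double bond for two single bonds and a ring double bond should release a lot of energy. It thought that the loss of the dipole's delocalisation would temper this.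

I need a convention for the energies: what follows is electronic energy at ωB97M-V/def2-TZVP on geometries from B3LYP-D3(BJ)/def2-SVP in the gas phase wherever nothing else is named, with each barrier counted from the separated molecules. At the saddle point I find a barrier in electronic energy above the separated molecules at ωB97M-V/def2-TZVP//B3LYP-D3(BJ)/def2-SVP in the gas phase that comes to 11.8 kcal/mol. The blind forecast of 16.0 kcal/mol for the barrier in electronic energy above the separated molecules at ωB97M-V/def2-TZVP//B3LYP-D3(BJ)/def2-SVP in the gas phase came out 4.2 kcal/mol too high. The whole step ends at a -68.3 kcal/mol reaction energy in electronic energy between the separate, relaxed molecules of the two sides at ωB97M-V/def2-TZVP//B3LYP-D3(BJ)/def2-SVP in the gas phase. On that energy, the blind forecast of -48.0 kcal/mol for the reaction energy in electronic energy between the separate, relaxed molecules of the two sides at ωB97M-V/def2-TZVP//B3LYP-D3(BJ)/def2-SVP in the gas phase came out 20.3 kcal/mol too high.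

Next I change the kind of energy, one at a time. With zero-point energy, going from electronic energy to electronic energy with zero-point energy at B3LYP-D3(BJ)/def2-SVP in the gas phase moves the barrier, counted from the separated molecules, by 0.8 kcal/mol, which counts as about the same. For enthalpy, going from electronic energy to enthalpy at B3LYP-D3(BJ)/def2-SVP in the gas phase moves the barrier, counted from the separated molecules, by 0.4 kcal/mol, which counts as about the same. Then free energy: going from electronic energy to free energy (harmonic, 1 atm) at B3LYP-D3(BJ)/def2-SVP in the gas phase raises the barrier, counted from the separated molecules, by 12.2 kcal/mol. Treating the low modes differently, going from electronic energy to free energy (low modes after Grimme, 1 atm) at B3LYP-D3(BJ)/def2-SVP in the gas phase raises the barrier, counted from the separated molecules, by 12.5 kcal/mol. The standard state of a free energy for dissolved species is a fixed reference concentration for every species, in place of the fixed reference pressure of a gas. With both changes in place I arrive at a barrier in free energy (low modes after Grimme, 1 M) above the separated molecules at ωB97M-V/def2-TZVP//B3LYP-D3(BJ)/def2-SVP in the gas phase that comes to 22.4 kcal/mol.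

Then the level, same geometries: with the saddle point and the minima on both sides kept as optimised at B3LYP-D3(BJ)/def2-SVP, the barrier in electronic energy above the separated molecules in the gas phase comes to 7.0 kcal/mol at B3LYP-D3(BJ)/def2-SVP, 12.6 kcal/mol at M06-2X/def2-TZVP, 6.5 kcal/mol at PBE0-D3(BJ)/def2-SVP, 8.9 kcal/mol at PBE0-D3(BJ)/def2-TZVP and 11.8 kcal/mol at ωB97M-V/def2-TZVP. Against the geometry's own level, in electronic energy in the gas phase, the change from B3LYP-D3(BJ)/def2-SVP to M06-2X/def2-TZVP//B3LYP-D3(BJ)/def2-SVP raises the barrier, counted from the separated molecules, by 5.6 kcal/mol. Keeping the small basis, in electronic energy in the gas phase, the change from B3LYP-D3(BJ)/def2-SVP to PBE0-D3(BJ)/def2-SVP//B3LYP-D3(BJ)/def2-SVP moves the barrier, counted from the separated molecules, by 0.5 kcal/mol, which counts as about the same. Finally, in electronic energy in the gas phase, the change from B3LYP-D3(BJ)/def2-SVP to PBE0-D3(BJ)/def2-TZVP//B3LYP-D3(BJ)/def2-SVP raises the barrier, counted from the separated molecules, by 1.9 kcal/mol.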